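`C[Si:1](C)(C)[CH2:9][C:3](C=O)=[O:2]>>C[Si:1](C)(C)[O:2][C:3](C=O)=[CH2:9]`

`C[Si:1](C)(C)[CH2:9][C:3](C1CC1)=[O:2]>>C[Si:1](C)(C)[O:2][C:3](C1CC1)=[CH2:9]`

One class holds both reactions shown: taken from left to right as drawn, either one is a 1,3-shift of a silyl group from carbon to oxygen.

One change separates the two reactions: the group on C3 is a formyl group in the formyl member and a cyclopropyl ring in the cyclopropyl member. Everything else I note here applies to both members. Left-hand side: a trimethylsilyl group is attached through Si1 to the methylene carbon C9, and C9 is bonded to the carbonyl carbon C3, whose oxygen is O2. Right-hand side: Si1 stands on O2, and C9 has become a methylene end double-bonded to C3. Bond changes, for my own bookkeeping: Si1-O2 is the new bond and Si1-C9 is lost. C9-C3 rises to a double bond, and C3-O2 drops to a single bond. Now the position of the changed group, on each side of the arrow: it sits directly on C3, an atom whose bonds change. The atom attached to C3 is the formyl carbon in the formyl member and a carbon of the three-membered ring in the cyclopropyl member. That atom is two bonds from O2, two bonds from C9 and three bonds from Si1.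

In the solvent model no structure is relaxed again: reactants and products stand as optimised in the gas phase; both reaction energies are defined alike: the difference between the reactant and the product, each at its lowest located minimum, with the left-hand side subtracted; the four reaction energies are electronic energies, computed at B3LYP-D3(BJ)/def2-SVP; a difference of 1.0 kcal/mol or less is too close to call; above that, the lower reaction energy is the more negative or less positive one.

The reaction energies in the gas phase are -15.0 kcal/mol (the formyl member) and -5.8 kcal/mol (the cyclopropyl member), so that the formyl member lies 9.2 kcal/mol lower.

In a conductor-like polarizable continuum model of acetonitrile, -13.4 kcal/mol is computed as the reaction energy of the formyl member, -3.8 kcal/mol as that of the cyclopropyl member: the formyl member is lower in reaction energy by 9.6 kcal/mol.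

Subtracting the formyl member's reaction energy from the cyclopropyl member's gives the energy of a formal exchange: the cyclopropyl member's reaction forwards, the formyl member's backwards.

As the medium changes, the formyl member's reaction energy shifts by +1.6 kcal/mol, the cyclopropyl member's by +2.0 kcal/mol; that takes the difference from +9.2 kcal/mol to +9.6 kcal/mol: a change of 0.4 kcal/mol.

For 196 pairs from 185 reactions of the class, signs aside, the median is 1.9 kcal/mol for a reaction energy's shift and 0.4 kcal/mol for a difference's change, and 0.7 kcal/mol bounds the change in eight pairs out of ten; a lower member can be named in the gas phase in 145 pairs: in the conductor-like model of acetonitrile the same member is lower in 135, the other in none, and the call is too close in 10; that count includes this pair.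

Looking ahead to the next pair of this class, the difference in the gas phase is kept as the estimate in the conductor-like model of acetonitrile, with 0.7 kcal/mol either way covering eight cases out of ten; the lower member stays the lower in 135 of 145 pairs that can be ranked; for a single reaction energy the median shift is 1.9 kcal/mol, two times the difference's 0.4 kcal/mol or more; the accuracy of the continuum model is not what these counts test.

The rule, applied to this pair, misses by 0.4 kcal/mol, within the 0.7 kcal/mol allowed; in the gas phase as in the conductor-like model of acetonitrile, the lower reaction energy belongs to the formyl member.

How often such an estimate holds was counted on some computed cases of the class; for further cases it may hold less often.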